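Question: for the addition of `CC(C)(C)[N:6]=[N+:2]=[N-:1]` to `C/[CH:9]=[CH:7]/C=O`, follow the changing bonds along the computed path and state where the transition state lies and how high it is.

The ring in which everything happens has five members: N6, N2 and N1 of the azide, and C9 and C7 of the alkene. With labels the reaction is `CC(C)(C)[N:6]=[N+:2]=[N-:1].C/[CH:9]=[CH:7]/C=O>>CC(C)(C)[N:6]1[N:2]=[N:1][C@H:9](C)[C@H:7]1C=O`. In the azide `CC(C)(C)[N:6]=[N+:2]=[N-:1]`, N6 carries the tert-butyl group, N2 is the middle nitrogen with the formal positive charge, and N1 is the terminal nitrogen with the formal negative charge. In the enal `C/[CH:9]=[CH:7]/C=O`, C9 carries the methyl group and C7 carries the aldehyde group. The product `CC(C)(C)[N:6]1[N:2]=[N:1][C@H:9](C)[C@H:7]1C=O` joins N6 to C7 and N1 to C9, so the tert-butyl group and the aldehyde group end up on neighbouring ring atoms.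

Reading the drawn structures gives the list of changes. N6-C7 forms and N1-C9 forms. C7-C9 drops to a single bond, and N6-N2 drops to a single bond. The nitrogen-nitrogen double bond of the product lies between N2 and N1. The reacting atoms form the ring of five atoms at the transition state, and the enal takes part in its s-trans shape.

Three things are open. Does the path pass through an intermediate? Where in the course of the bond changes does the top of the climb lie? How high is it?

Two conventions are needed for what follows. For the bonds, by bond order is meant the Wiberg bond order in the IAO basis, by charge the IAO charge. For the energies, energies are given in electronic energy at B3LYP-D3(BJ)/def2-SVP in the gas phase, unless something else is named, and a barrier is counted from the complex of the two partners.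

On the course of the path, the path runs in one stage.

The place to start looking is the reactant end, at the two gaps between nitrogen and carbon. 4% into the stretch of the path in which the bonds change, the electronic energy at B3LYP-D3(BJ)/def2-SVP in the gas phase stands at 9.8 kcal/mol above the complex of the two partners; N6-C7 is 2.50 Å long (bond order 0.06), N1-C9 is 2.55 Å long (0.07).

Next comes the question of how each of the two new bonds proceeds through its own change. In the calculation, N6-C7 reaches half of its change at 62% of the stretch of the path in which the bonds change. For the other bond, N1-C9 reaches half of its change at 52% of that stretch.

Where is the saddle point in the same measure? The computed path shows that the transition state comes at 49% of that stretch, and judged by how far the bond changes have come, the transition state is central.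

The two gaps and the energy are worth reading at that very place. 49% into the stretch of the path in which the bonds change, the electronic energy at B3LYP-D3(BJ)/def2-SVP in the gas phase stands at 21.0 kcal/mol above the complex of the two partners; N6-C7 is 2.13 Å long (bond order 0.33), N1-C9 is 2.00 Å long (0.45).

The height of the climb is then the quantity asked for. The geometry's own level yields a barrier of 21.0 kcal/mol in electronic energy above the complex of the two partners at B3LYP-D3(BJ)/def2-SVP in the gas phase. A single-point energy on the same geometries yields a barrier of 25.0 kcal/mol in electronic energy above the complex of the two partners at ωB97M-V/def2-TZVP//B3LYP-D3(BJ)/def2-SVP in the gas phase.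

What remains is the product end, where the five-membered ring of the triazoline is closing and the two carbon-nitrogen distances are again the thing to look at. 99% into the stretch of the path in which the bonds change, the electronic energy at B3LYP-D3(BJ)/def2-SVP in the gas phase stands at 4.2 kcal/mol below the complex of the two partners; N6-C7 is 1.60 Å long (bond order 0.88), N1-C9 is 1.51 Å long (0.95).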